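`C[CH2:9][CH:6](O)[NH:5][CH:4](O)O`

Take the bonds C9-H4, C4-H4 and C6-C9: which of them has to be made and which have to be broken in `C[CH2:9][CH:6](O)[NH:5][CH:4](O)O>>O[C-:4](O)/[NH+:5]=[CH:6]\O.C[CH3:9]`? This step is classed by the bonds that change in it: a carbon-hydrogen bond forms, a carbon-carbon bond breaks, a carbon-hydrogen bond breaks and a carbon-nitrogen single bond becomes a double bond; the other members are steps that start from one molecule, taken from two public data sets and computed anew, that share this pattern. Membership goes by the changing bonds and by which of them share an atom, not by what else the molecule bears; the largest member has 9 non-hydrogen atoms.

Look at the reactant and you see one open chain. Reading along it, you meet a methyl group, then the methylene carbon C9, then C6, then N5, then C4. What does C4 carry? Two hydroxyl groups and H4, beside its bond to N5. What does C6 carry? One hydroxyl group, one hydrogen and C9, beside its own bond to N5. N5 bears one hydrogen and links the two carbons.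

Now the changes. Where does the chain part? C6-C9 breaks, and you are left with two molecules from one. In the same step C4-H4 breaks and C9-H4 forms. What comes out? One product is ethane, with the former H4 now on C9. In the other, C4 carries a formal negative charge beside its two hydroxyl groups, N5 carries a formal positive charge, and a double bond is drawn from N5 to C6.

Measured from the minimum at the reactant end of the path, the two barriers share one level, B3LYP-D3(BJ)/def2-SVP in the gas phase, which also gave geometries and harmonic frequencies; in this class one molecule passes through the saddle point. Zero-point energy is what a molecule's vibrations keep at absolute zero; a barrier takes in its change from starting point to saddle point. For this step the calculation gives 82.0 kcal/mol in electronic energy and 75.5 kcal/mol with zero-point energy: its correction is -6.5 kcal/mol. Among 38 steps of this class the correction runs from -6.3 kcal/mol to -3.9 kcal/mol in four cases of five, with -5.7 kcal/mol as its median; the step told here lies under that range. An estimate for a further step of the class: its electronic barrier with 5.7 kcal/mol taken off, give or take 1.8 kcal/mol; at least four counted steps in five bear that out. The rule's answer for this step is 76.3 kcal/mol, the calculated barrier 75.5 kcal/mol; they part by 0.8 kcal/mol: inside the margin; the margin is the greater distance from the median to an end of the range, so a step past the end nearer the median may still fall inside it. On the same geometries the more reliable ωB97M-V/def2-TZVP gives this step an electronic barrier of 92.4 kcal/mol.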